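In `CC(C)(C)c1ccc[c:2]([N:6]=[N+:3]=[N-:1])[n:5]1>>CC(C)(C)c1ccc[c:2]2[n:6][n:3][n:1][n:5]12`, the bond to make is N5-N1, and no bond has to break. N5 is the ring nitrogen, bonded to C2, and C2 carries the chain of three nitrogens N6, N3, N1. The end of that chain, N1, has to bond to N5. The tert-butyl group stands on the other ring carbon bonded to N5, and it is the same group on both sides of the arrow. The product has a new five-membered ring fused to the six-membered one.

The step drawn here, read from left to right, is an azide-tetrazole ring closure.

A chemist looking at this drawing has plain questions. How high is the barrier to closing N5-N1? How far does that figure differ from one level of theory to another? What sign does the reaction energy take at each level? The saddle point and the minima on both sides were optimised at B3LYP-D3(BJ)/def2-SVP, and each other level is a single point on those geometries.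

For the figures that come, unless the sentence names something else, read every energy as electronic energy at B3LYP-D3(BJ)/def2-SVP in the gas phase and every barrier as measured from the reactant at its lowest located minimum. The climb to the saddle point comes out as a 19.4 kcal/mol barrier at B3LYP-D3(BJ)/def2-SVP in the gas phase, in electronic energy, above the reactant at its lowest located minimum. The first of the other levels gives a 21.0 kcal/mol barrier at M06-2X/6-311+G(d,p)//B3LYP-D3(BJ)/def2-SVP in the gas phase, in electronic energy, above the reactant at its lowest located minimum. The next single point gives a 19.8 kcal/mol barrier at PBE0-D3(BJ)/def2-SVP//B3LYP-D3(BJ)/def2-SVP in the gas phase, in electronic energy, above the reactant at its lowest located minimum. The calculation closes the series with a 19.0 kcal/mol barrier at PBE0-D3(BJ)/def2-TZVP//B3LYP-D3(BJ)/def2-SVP in the gas phase, in electronic energy, above the reactant at its lowest located minimum.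

Now the balance between the two ends of the step. The geometry's own level gives a reaction energy of 0.9 kcal/mol at B3LYP-D3(BJ)/def2-SVP in the gas phase, in electronic energy, between the reactant and the product, each at its lowest located minimum. The single points, in the same sequence, start with a reaction energy of -3.1 kcal/mol at M06-2X/6-311+G(d,p)//B3LYP-D3(BJ)/def2-SVP in the gas phase, in electronic energy, between the reactant and the product, each at its lowest located minimum. Next stands a reaction energy of -3.3 kcal/mol at PBE0-D3(BJ)/def2-SVP//B3LYP-D3(BJ)/def2-SVP in the gas phase, in electronic energy, between the reactant and the product, each at its lowest located minimum. The series ends with a reaction energy of -4.3 kcal/mol at PBE0-D3(BJ)/def2-TZVP//B3LYP-D3(BJ)/def2-SVP in the gas phase, in electronic energy, between the reactant and the product, each at its lowest located minimum.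

Back to the barrier, with each single point set beside the geometry's own level, in the same sequence as before. In electronic energy in the gas phase, the change from B3LYP-D3(BJ)/def2-SVP to M06-2X/6-311+G(d,p)//B3LYP-D3(BJ)/def2-SVP raises the barrier, counted from the reactant at its lowest located minimum, by 1.6 kcal/mol. For the next level, in electronic energy in the gas phase, the change from B3LYP-D3(BJ)/def2-SVP to PBE0-D3(BJ)/def2-SVP//B3LYP-D3(BJ)/def2-SVP moves the barrier, counted from the reactant at its lowest located minimum, by 0.4 kcal/mol: the two values count as about the same. For the last one, in electronic energy in the gas phase, the change from B3LYP-D3(BJ)/def2-SVP to PBE0-D3(BJ)/def2-TZVP//B3LYP-D3(BJ)/def2-SVP moves the barrier, counted from the reactant at its lowest located minimum, by 0.4 kcal/mol: the two values count as about the same.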